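I start with the drawing: `[CH:4](CN(c1c(C(=O)c2ccccc2)c(NCc2ccccc2)cc(C(O)=O)[c:3]1)C(C)=O)=[CH2:2]>>N(Cc1ccccc1)c1cc([c:3]2[C@H:4]([CH2:2])CN(c2c1C(=O)c1ccccc1)C(C)=O)C(=O)O`. C3 carries the radical. It is a carbon of the benzene ring with no substituent of its own. One of its ring neighbours bears the carboxylic acid group. The other ring neighbour bears the nitrogen. That nitrogen holds an acetyl group and the allyl chain. In the chain, C4 is the inner alkene carbon and C2 is the terminal methylene. The ring carbon beyond the nitrogen-bearing one carries a benzoyl group, and the next one carries a benzylamino group. The change drawn is an attack of an aryl radical on an allyl group that makes a five-membered ring.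

Now the bonds. C4-C3 forms, and it is the one new bond as drawn. C2-C4 falls to a single bond. In the product the radical sits on C2, and C4 is a stereocentre.

I have two questions about the transition state. How far apart are C4 and C3 there? Has C2-C4 stretched there? The transition state shows C4-C3 measuring 2.36 Å in the transition state and a C2-C4 distance of 1.34 Å at the saddle. I set that beside the reactant, which has a C2-C4 distance of 1.32 Å at the reactant end. The product has a C4-C3 separation of 1.53 Å in the path's last minimum and a C2-C4 distance of 1.49 Å at the path's product end.

How high is the climb? For the energies, the zero is the starting minimum, with gas-phase free energy (low modes treated after Grimme, 298 K, 1 atm). The source of geometries and energies is OrbMol v2, a neural network potential. The calculation finds a barrier of 4.3 kcal/mol. Where does the step finish? I get a reaction energy that comes to -33.8 kcal/mol from start to end of the path. The path was followed from a single initial conformer. The potential was fitted to ωB97M-V in def2-TZVPD.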